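`COC(=O)[N-:6][N+:8](C)=[CH2:7].CC(=O)N[CH:9]=[CH2:2]`

Two bonds have to be made: C7-C9 and N6-C2. Nothing is drawn as breaking. C7-N8 drops to a single bond. C9-C2 drops to a single bond. I write the reaction out as drawn: `COC(=O)[N-:6][N+:8](C)=[CH2:7].CC(=O)N[CH:9]=[CH2:2]>>COC(=O)[N:6]1[N:8](C)[CH2:7][C@@H:9](NC(C)=O)[CH2:2]1`

As drawn, from left to right, this step is a 1,3-dipolar cycloaddition of an azomethine imine to an alkene.

I take the azomethine imine apart. N6 carries the negative formal charge and the methoxycarbonyl group. N8 carries the positive formal charge and a methyl group. C7 is a methylene end, double-bonded to N8. Now the alkene. C9 carries the acetamido group, and C2 is the methylene end. So C7 goes to the substituted carbon C9, and N6 goes to the methylene end C2.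

The drawn product has a five-membered ring. Walking round it, I pass N6, N8, C7, C9 and C2. N6, N8 and C7 come from the azomethine imine. C9 and C2 come from the alkene. The methoxycarbonyl group stays on N6, the methyl group stays on N8, and the acetamido group stays on C9. C9 is a stereocentre in the product as drawn.

That settles the bookkeeping. The drawing leaves the energy open, and I need a convention for it. The setting, unless another is named: electronic energy, B3LYP-D3(BJ)/def2-SVP, the gas phase, with a barrier measured from the complex of the two partners. Bond orders are Wiberg bond orders in the IAO basis.

I start on the climb with two pairs of atoms: C7 with C9, and N6 with C2. At 26% of the stretch of the path in which the bonds change, the electronic energy at B3LYP-D3(BJ)/def2-SVP in the gas phase is 16.3 kcal/mol above the complex of the two partners, with C7-C9 at 2.44 Å (bond order 0.15), N6-C2 at 2.42 Å (0.14).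

Where does the transition state lie? The transition state is reached at 47% of the stretch of the path in which the bonds change. It is the exo transition state.

How high is it? The calculation puts it at a barrier of 20.3 kcal/mol in electronic energy above the complex of the two partners at B3LYP-D3(BJ)/def2-SVP in the gas phase. Beside it stands a barrier of 21.4 kcal/mol in electronic energy above the complex of the two partners at ωB97M-V/def2-TZVP//B3LYP-D3(BJ)/def2-SVP in the gas phase.

Is this transition state early or late? Early or late is judged here by the bond orders: on average the two forming bonds have come 37% of their way at the transition state (early under 40%, late over 60%), which makes it early; the place on the way, in per cent of the stretch, is a second measure. Along the path the bonds change in one stage.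

I go on along the path and look once more at C7-C9 and N6-C2. At 50% of the stretch of the path in which the bonds change, the electronic energy at B3LYP-D3(BJ)/def2-SVP in the gas phase is 20.1 kcal/mol above the complex of the two partners, with C7-C9 at 2.12 Å (bond order 0.45), N6-C2 at 2.16 Å (0.38). From the point at 50% of that stretch the energy has 49.0 kcal/mol yet to fall to the minimum at the product end of the path. The calculation gives a reaction energy of -28.9 kcal/mol in electronic energy between the minima at the two ends of the path at B3LYP-D3(BJ)/def2-SVP in the gas phase.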